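`C[C:6](C)=[N+:7](CC#N)[B-:5](F)(F)[CH2:2][CH:4]=[CH2:1]`

Let us begin with the two bonds this case turns on: C1-C6 has to form and C2-B5 has to break. Here is the step as drawn, with the reacting atoms numbered: `C[C:6](C)=[N+:7](CC#N)[B-:5](F)(F)[CH2:2][CH:4]=[CH2:1]>>C[C:6](C)([CH2:1][CH:4]=[CH2:2])[N:7](CC#N)[B:5](F)F`. The step drawn here, read from left to right, is a transfer of the allyl group from boron to the imine carbon within the adduct of an allylborane with an imine, over a ring of six, giving an aminoborane.

Read the left side with me. B5 carries two fluorine atoms, it is bonded to N7, and it holds the allyl group through C2. From C2 you go on to C4 and then to C1, the methylene end of the double bond. N7 bears the cyanomethyl group and is doubly bonded to C6, and C6 carries two methyl groups. You find a formal plus on N7 and a formal minus on B5, and the right side of the drawing shows neither. Now walk round the atoms C1, C4, C2, B5, N7 and C6: you have counted six, and C1-C6 is the bond that closes the loop. Three more changes stand in the drawing: C1-C4 drops to a single bond, C4-C2 rises to a double bond, and N7-C6 drops to a single bond. On the right, C6 holds the allyl group through C1, and B5 keeps its two fluorine atoms.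

You need two conventions for the path. Unless something else is named, barriers are counted from the minimum at the reactant end of the path and given in electronic energy, in the gas phase, at B3LYP-D3(BJ)/def2-SVP. The charges are IAO charges and the bond orders are of Wiberg's kind, in the IAO basis.

Now walk the path with me, and keep your eyes on C1 and C6, then on C2 and B5. The point at 1% of the stretch of the path in which the bonds change has an electronic energy at B3LYP-D3(BJ)/def2-SVP in the gas phase of 5.8 kcal/mol above the minimum at the reactant end of the path, with 2.75 Å for C1-C6 (bond order 0.05), 1.66 Å for C2-B5 (0.83).

How high is the pass on this path? The calculation gives a barrier of 15.9 kcal/mol in electronic energy above the minimum at the reactant end of the path at B3LYP-D3(BJ)/def2-SVP in the gas phase. Right beside it stands a barrier of 19.6 kcal/mol in electronic energy above the minimum at the reactant end of the path at ωB97M-V/def2-TZVP//B3LYP-D3(BJ)/def2-SVP in the gas phase.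

Where does the transition state lie? 44% of the stretch of the path in which the bonds change lies before the transition state. And how far have the two bonds changed there? The two forming and breaking bonds have made 44% of their change in bond order at the transition state, on average: by that measure (under 40% early, over 60% late) it is central; where it lies on the way, in per cent of the stretch, is another measure. What do C1-C6 and C2-B5 look like at that spot? The point at 44% of the stretch of the path in which the bonds change has an electronic energy at B3LYP-D3(BJ)/def2-SVP in the gas phase of 15.9 kcal/mol above the minimum at the reactant end of the path, with 2.10 Å for C1-C6 (bond order 0.45), 1.89 Å for C2-B5 (0.53). The path has a single stage. The six atoms of the ring, C1, C4, C2, B5, N7 and C6, lie at the saddle point roughly as in the boat form of cyclohexane.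

On the far side of the saddle point, look again at C1 and C6, and at C2 and B5. The point at 98% of the stretch of the path in which the bonds change has an electronic energy at B3LYP-D3(BJ)/def2-SVP in the gas phase of 7.1 kcal/mol below the minimum at the reactant end of the path, with 1.60 Å for C1-C6 (bond order 0.93), 2.56 Å for C2-B5 (0.07). At 98% of that stretch the path is not yet at its end: the energy there lies 8.2 kcal/mol above the minimum at the product end of the path. The step has a -15.3 kcal/mol reaction energy in electronic energy between the minima at the two ends of the path at B3LYP-D3(BJ)/def2-SVP in the gas phase.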